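The forecaster could see the drawn structures and the bonds that change, and it could see no number from the calculation. Let us put the same thing on the board and read it from there: `COC(=O)O[C:2]1=[CH:9][C@@H:8]([B:6](C)C)[CH:5]=[CH:7]1>>COC(=O)O[C:2]1=[CH:7][C@H:5]([B:6](C)C)[CH:8]=[CH:9]1`.

We have a five-membered ring of C2, C9, C8, C5 and C7. C2 carries the oxygen of a carbonate ester group. C8 carries boron B6, and B6 bears two methyl groups. C8 and C5 are neighbours in the ring. On the left the ring double bonds are C2-C9 and C5-C7, and on the right they are C8-C9 and C7-C2. As drawn, B6-C5 forms and B6-C8 breaks. C8-C9 and C7-C2 each rise to a double bond, while C5-C7 and C2-C9 each drop to a single bond. The step drawn here, read from left to right, is a [1,5]-sigmatropic shift of a boryl group around a cyclopentadiene ring. The two sides of this step are mirror images of one molecule, which a drawing without stereo marks does not show: the step is degenerate.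

Now we follow the forecaster. The forecaster reasoned that the empty orbital on boron could reach the carbon it leaves and the carbon it approaches at once. It pictured a bridged transition state with three centres sharing two electrons. The small ring should hold C8 and C5 close enough for that bridge. Methyl groups on boron should do nothing to quench the empty orbital, so the forecaster expected a low barrier. Both boron-carbon bonds should stretch beyond a normal single bond at the transition state. The forecaster judged the two ends of the path to be nearly equal in energy, so it expected a central transition state. The forecaster mistakenly assumed the product to be very slightly less stable than the reactant, though mirror images are equally stable, and from this it expected B6-C5 to be marginally longer than B6-C8, an inference that runs Hammond's postulate backwards: an uphill step points to a later transition state and a shorter forming bond.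

Now we turn to the calculation and begin with the saddle point itself. The optimised structure has a single imaginary frequency of 318i cm-1. Of the stretching of the two forming and breaking bonds in the imaginary mode, B6-C5 makes up 51%, and of the stretching of the two forming and breaking bonds in the imaginary mode, B6-C8 makes up 49%.

Let us take the lengths one at a time, beginning with the bond that breaks. The path begins with B6-C8 at 1.61 Å at the reactant end of the path, and the saddle point has B6-C8 at 1.79 Å at the transition state. The forecast of 1.88 Å for B6-C8 came out 0.09 Å too long, which counts as a hit. On the other side of boron, the path ends with B6-C5 at 1.62 Å at the product end of the path, and the saddle point has B6-C5 at 1.80 Å at the transition state. The forecast of 1.92 Å for B6-C5 came out 0.12 Å too long, which counts as a hit. Side by side, B6-C5 at the transition state, 1.80 Å, and B6-C8, 1.79 Å, are about the same.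

Next we go from distances to the electrons. The bond orders are of Wiberg's kind, in the IAO basis and the charges are IAO charges, at B3LYP-D3(BJ)/def2-SVP. Boron's two ring contacts at the saddle point show a bond order of 0.52 for B6-C5 at the transition state and a bond order of 0.52 for B6-C8. Going round the ring, the bonds next to those two carbons show a bond order of 1.29 for C8-C9 and a bond order of 1.29 for C5-C7. The two ring bonds at C2 show a bond order of 1.40 for C7-C2 and a bond order of 1.40 for C2-C9.

For the charges we read each atom along the path. Boron carries 0.35 e on B6 at the reactant end of the path, then 0.29 e on B6 at the transition state. C8 carries -0.23 e on C8 at the reactant end of the path, then -0.19 e on C8 at the transition state. C5 carries -0.14 e on C5 at the reactant end of the path, then -0.19 e on C5 at the transition state.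

How far have boron's two bonds come at the saddle point? B6-C5 has made 54% of its change in bond order, and B6-C8 has made 47% of its change in bond order. The two forming and breaking bonds have made 50% of their change in bond order on average. The blind forecast that the transition state would be central holds: the transition state is central.

That leaves the energy of the shift. Barriers are counted from the minimum at the reactant end of the path; unless something else is named they are given in electronic energy, in the gas phase, at ωB97M-V/def2-TZVP//B3LYP-D3(BJ)/def2-SVP. Between the two ends, the calculation has a reaction energy of 0.0 kcal/mol in electronic energy between the minima at the two ends of the path at ωB97M-V/def2-TZVP//B3LYP-D3(BJ)/def2-SVP in the gas phase. For the climb to the saddle point, we write down a barrier in electronic energy above the minimum at the reactant end of the path at ωB97M-V/def2-TZVP//B3LYP-D3(BJ)/def2-SVP in the gas phase that comes to 5.1 kcal/mol. The blind forecast of 10.0 kcal/mol for the barrier in electronic energy above the minimum at the reactant end of the path at ωB97M-V/def2-TZVP//B3LYP-D3(BJ)/def2-SVP in the gas phase came out 4.9 kcal/mol too high.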